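`[BH3-:7][NH3+:4].COC[C:5](c1ccc(F)cc1)=[O:9]`

Two bonds to make, H7-C5 and H4-O9, and two to break, B7-H7 and H4-N4, in `[BH3-:7][NH3+:4].COC[C:5](c1ccc(F)cc1)=[O:9]>>[BH2:7][NH2:4].COC[C@@H:5](c1ccc(F)cc1)[OH:9]`. As drawn, from left to right, this step is a transfer of two hydrogens from an amine borane to a carbonyl group.

Left partner: ammonia borane, drawn with a formal minus charge on B7 and a formal plus charge on N4, the two atoms joined by a single bond. B7 carries three hydrogens, H7 among them. N4 also carries three hydrogens, H4 among them. So the two hydrogens that travel start on neighbouring atoms, one on boron and one on nitrogen.

Right partner: an aryl ketone. C5 is the carbonyl carbon, double-bonded to O9, and neither atom carries a hydrogen as drawn. Beyond O9, C5 bears two groups: a six-membered aromatic ring with fluorine para to the point of attachment, and a methoxymethyl group joined through its methylene carbon. Neither the fluorine nor the methoxy oxygen has a bond on the list of changes, so both groups come through as drawn.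

Now the changes. H7 leaves B7 and lands on C5, while H4 leaves N4 and lands on O9. C5-O9 drops to a single bond. B7-N4 is drawn single on both sides, so the drawing alone tells me nothing about that bond.

New in the product: C5 is a stereocentre, drawn as one enantiomer, holding the former H7 and a hydroxyl group at O9. The other product is neutral aminoborane, with two hydrogens left on each of B7 and N4 and the formal charges gone.

Gas phase, electronic energies, barriers from the complex of the two partners; the geometries come from B3LYP-D3(BJ)/def2-SVP. Counted from the separated molecules this step's barrier at B3LYP-D3(BJ)/def2-SVP is 1.5 kcal/mol: the two first bind to a complex 12.2 kcal/mol below them, and it is from that complex that the climb to the saddle point starts; so the barriers here count from it. Keep basis-set superposition in mind: with a double-zeta basis, partners that sit close use each other's basis functions, so the complex and the saddle point both come out a few kcal/mol too low relative to the separated molecules. At B3LYP-D3(BJ)/def2-SVP this step's barrier is 13.7 kcal/mol, at ωB97M-V/def2-TZVP 16.4 kcal/mol: a move by +2.7 kcal/mol. Over 155 steps of the class, computed alike, that change has a median of +3.4 kcal/mol; its middle eight tenths run from +2.4 kcal/mol to +4.3 kcal/mol: this step lies inside that span. A next step of this class computed alike: its barrier at B3LYP-D3(BJ)/def2-SVP plus the class's median, give or take 1.0 kcal/mol, is what to expect at ωB97M-V/def2-TZVP: it held in eight of ten or more of these steps. For this step the sum is 17.1 kcal/mol and the barrier at ωB97M-V/def2-TZVP 16.4 kcal/mol: 0.7 kcal/mol apart, within the allowance; without the median added the miss is 2.7 kcal/mol; this step is itself among the 155 steps counted.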